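Student: How high is the barrier of this step, and how far does the number differ from one level of theory to the next?

Tutor: Begin with the ring of six reacting atoms at the saddle point of `N[CH:3]=[O:2].C=C[CH:5]([CH:8]=C)[NH2:4]>>C=[CH:8][CH:3](N)[OH:2].[H]/[N:4]=[CH:5]/C=C`: C3, C8, C5, N4, H4 and O2. Now read the two starting molecules. One has C3 as its carbonyl carbon, double-bonded to O2 and carrying an amino group. In the other, C5 carries N4 and two vinyl groups, and C8 is the inner carbon of one of those vinyl groups. N4 carries two hydrogens, and one of them is H4.

Compare that with the product side. Two bonds break, C5-C8 and H4-N4. Two bonds form, C3-C8 and O2-H4. C5-N4 rises to a double bond and C3-O2 drops to a single bond, in the same step. One vinyl group thus moves from C5 to C3, and H4 moves from N4 to O2. C3 ends up carrying the amino group, the hydroxyl oxygen O2 and that vinyl group. C5 keeps its other vinyl group.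

The geometries come from B3LYP-D3(BJ)/def2-SVP. The saddle point and the minima on both sides were optimised there, and each further level is a single point on those geometries.

That leaves three questions. How high does this saddle point stand above the separated molecules? What energy lies between the two sides of the reaction? And how far do those numbers differ from level to level?

Barriers are counted from the separated molecules; unless something else is named they are given in electronic energy, in the gas phase, at B3LYP-D3(BJ)/def2-SVP. The geometry's own level gives a barrier of 62.2 kcal/mol in electronic energy above the separated molecules at B3LYP-D3(BJ)/def2-SVP in the gas phase. For the two sides of the reaction, the calculation arrives at a reaction energy of 18.8 kcal/mol in electronic energy between the separate, relaxed molecules of the two sides at B3LYP-D3(BJ)/def2-SVP in the gas phase.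

The next level to take shares its basis set with the geometry's own level. On those geometries, it gives a barrier of 69.7 kcal/mol in electronic energy above the separated molecules at B3LYP/def2-SVP//B3LYP-D3(BJ)/def2-SVP in the gas phase. Its counterpart for the two sides is a reaction energy of 18.0 kcal/mol in electronic energy between the separate, relaxed molecules of the two sides at B3LYP/def2-SVP//B3LYP-D3(BJ)/def2-SVP in the gas phase. As for the shift, going from B3LYP-D3(BJ)/def2-SVP to B3LYP/def2-SVP//B3LYP-D3(BJ)/def2-SVP, in electronic energy in the gas phase, raises the barrier, counted from the separated molecules, by 7.5 kcal/mol.

Two levels remain, and they share one basis set. What does the first of them give for this saddle point? On the same geometries, the calculation comes to a barrier of 71.0 kcal/mol in electronic energy above the separated molecules at M06-2X/def2-TZVP//B3LYP-D3(BJ)/def2-SVP in the gas phase. Between the two sides stands a reaction energy of 16.7 kcal/mol in electronic energy between the separate, relaxed molecules of the two sides at M06-2X/def2-TZVP//B3LYP-D3(BJ)/def2-SVP in the gas phase. Counted as a shift, going from B3LYP-D3(BJ)/def2-SVP to M06-2X/def2-TZVP//B3LYP-D3(BJ)/def2-SVP, in electronic energy in the gas phase, raises the barrier, counted from the separated molecules, by 8.8 kcal/mol.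

And the last level? On those geometries again, the result is a barrier of 72.9 kcal/mol in electronic energy above the separated molecules at ωB97M-V/def2-TZVP//B3LYP-D3(BJ)/def2-SVP in the gas phase. For the two sides, the calculation has a reaction energy of 17.8 kcal/mol in electronic energy between the separate, relaxed molecules of the two sides at ωB97M-V/def2-TZVP//B3LYP-D3(BJ)/def2-SVP in the gas phase. Finally, for the shift, going from B3LYP-D3(BJ)/def2-SVP to ωB97M-V/def2-TZVP//B3LYP-D3(BJ)/def2-SVP, in electronic energy in the gas phase, raises the barrier, counted from the separated molecules, by 10.7 kcal/mol.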